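The bonds to be made and broken can be read from the labels in `O=[C:5]([CH:8]=[N+:1]=[N-:9])[CH2:3]c1ncco1>>[N:9]#[N:1].O=[C:5]=[CH:8][CH2:3]c1ncco1`: the methylene carbon C3 moves from C5 to C8, so C3-C8 forms and C3-C5 breaks, and C8-N1 breaks as well. In the same step C5-C8 rises to a double bond, and N1-N9, drawn as a double bond in the diazo group, becomes the triple bond of dinitrogen. The reactant is `[N-]=[N+]=CC(=O)Cc1ncco1`, with the labels `O=[C:5]([CH:8]=[N+:1]=[N-:9])[CH2:3]c1ncco1`. At its centre stands the carbonyl carbon C5, which bears the ketone oxygen and is bonded to C3 on one side and to C8 on the other. C8 carries one hydrogen and the diazo group, whose inner atom N1 has the formal positive charge and whose terminal atom N9 has the formal negative charge, so the molecule as a whole is neutral. C3 carries two hydrogens and the heterocycle. That heterocycle is a five-membered oxazole ring with one oxygen and one nitrogen; the ring carbon attached to the chain lies between these two heteroatoms, and the other two ring carbons bear one hydrogen each. Two molecules come out of the step, neither with a formal charge. One is dinitrogen, `[N:9]#[N:1]`, made up of N1 and N9. The other is the ketene `O=[C:5]=[CH:8][CH2:3]c1ncco1`. In it the oxygen stays on C5, now the central carbon of the ketene unit, and the hydrogen stays on C8. C3 stands on C8 with both its hydrogens and with the oxazole ring, which is attached through the same ring carbon as in the reactant.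

56 reactions that we have computed ourselves make up a card of this reaction's class: each, as drawn, a Wolff rearrangement, each with a path that joins its two ends; all of them start from a diazoketone in which a primary carbon shifts (Wolff). Energies are electronic energies at ωB97M-V/def2-TZVP//B3LYP-D3(BJ)/def2-SVP in the gas phase; a barrier counts from the minimum at the reactant end of the path. From 33.0 kcal/mol to 36.1 kcal/mol run the middle eight tenths of the card's barriers; the median of all is 34.0 kcal/mol. The card's test on itself: each member is left out in turn and given the median of the others; the mean absolute error is 1.0 kcal/mol, and 88% of the estimates lie within two kcal/mol. For this reaction the estimate, the median of the other members, is 34.0 kcal/mol. Calculated, the barrier is 35.4 kcal/mol. That lies inside the span of the card's middle eight tenths. The estimate came out 1.4 kcal/mol too low, a miss about as large as the card's mean error of 1.0 kcal/mol. At the saddle point, for C3-C8 eight of ten of the card's reactions have 2.20 Å to 2.24 Å, the card estimates 2.22 Å, and the calculation gives 2.23 Å; for C3-C5 eight of ten of the card's reactions have 1.59 Å to 1.64 Å, the card estimates 1.60 Å, and the calculation gives 1.64 Å; for C8-N1 eight of ten of the card's reactions have 2.11 Å to 2.23 Å, the card estimates 2.19 Å, and the calculation gives 2.16 Å. As judged by how far its bonds have changed, the saddle point is central.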